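What happens in this step, and what margin do I keep on its barrier for a further step of the same class?

Take the reaction as drawn, `CC(=O)[C:10]1=[CH:9][CH2:8][CH:5]=[C:11](C)[CH2:3]1>>CC(=O)[c:10]1[cH:9][cH:8][cH:5][c:11](C)[cH:3]1.[H][H]`: an acetyl group sits on C10 and a methyl group on C11, and each of these two atoms is bonded to C3. The step drawn here, read from left to right, is a loss of dihydrogen from a cyclohexa-1,4-diene to an arene. The reactant is a six-membered ring with two methylene carbons, C8 and C3, and two ring atoms stand between them on each way round the ring. C3 carries H3 and a further hydrogen. C8 carries H8 and a further hydrogen, and its ring neighbours, C9 and C5, bear one hydrogen each. The two double bonds of the diene are C9-C10 and C11-C5.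

Two bonds break, H8-C8 and C3-H3, and a new bond, H8-H3, forms between the departing hydrogens. Inside the ring, C8-C9, C8-C5, C10-C3 and C3-C11 are drawn single in the reactant and gain double-bond character, while C9-C10 and C11-C5 lose double-bond character. The products are dihydrogen, `[H][H]`, and the new arene ring, `CC(=O)[c:10]1[cH:9][cH:8][cH:5][c:11](C)[cH:3]1`, in which C8 and C3 now bear one hydrogen each.

The two barriers are taken from the reactant at its lowest located minimum; one level serves throughout, B3LYP-D3(BJ)/def2-SVP, for geometries and harmonic frequencies too; free energies are for an ideal gas at 1 atm, 298.15 K; in this class one molecule passes through the saddle point. A free energy of activation holds more than the electronic barrier: the changes in zero-point energy and thermal enthalpy, and the entropy change times minus the temperature. This step has an electronic barrier of 46.5 kcal/mol; in free energy it stands at 42.4 kcal/mol: a correction of -4.1 kcal/mol. The class is counted over 107 steps: their median correction is -4.0 kcal/mol, and four in five of them fall between -4.4 kcal/mol and -3.6 kcal/mol; the step told here lies inside that range. An estimate for a further step of the class: its electronic barrier with 4.0 kcal/mol taken off, give or take 0.4 kcal/mol; at least four counted steps in five bear that out. Here: 42.5 kcal/mol with the median correction, 42.4 kcal/mol by the calculation: 0.1 kcal/mol apart, inside the margin.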